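`CC(=O)c1cc(C)c[n:1]c1.C[C:5](=[O:7])[O:2][OH:4]`

I read the drawing. N1 is the ring nitrogen of a pyridine, and it carries no substituent. The two ring carbons next to N1 carry only hydrogen. The acetyl group and the methyl group sit one atom further round the ring, one on each side. In the peracid, O4 carries H4 and is bonded to O2. O2 sits on C5. C5 also carries the carbonyl oxygen O7 and a methyl group.

The whole step, as drawn: `CC(=O)c1cc(C)c[n:1]c1.C[C:5](=[O:7])[O:2][OH:4]>>CC(=O)c1cc(C)c[n+:1]([O-:4])c1.C[C:5]([OH:7])=[O:2]`.

The step drawn here, read from left to right, is an oxidation of a pyridine at nitrogen to its N-oxide by a peracid.

I list the bonds. N1-O4 forms and H4-O7 forms. O4-H4 breaks and O4-O2 breaks. C5-O7 drops to a single bond and O2-C5 rises to a double bond.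

Now I set down what the forecaster expected. The forecaster pictured N1-O4 and O4-O2 as the main events. The forecaster reasoned that the proton shift from O4 to O7 would come behind them. The forecaster expected O4-H4 to change before H4-O7. The path should then run in two stages, with oxygen transfer first and the proton relay second. The transition state should lie roughly midway. The forecaster reasoned that the acetyl group would lower the nucleophilicity of the nitrogen lone pair. The methyl group should compensate only in part. The forecaster concluded that the ring would raise the barrier.

I commit to the path now. The level is B3LYP-D3(BJ)/def2-SVP in the gas phase, the energies are given in electronic energy and a barrier is counted from the complex of the two partners, unless something else is named. By bond order is meant the Wiberg bond order in the IAO basis, by charge the IAO charge.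

I look at N1-O4 and O4-O2. In the calculation, 27% into the stretch of the path in which the bonds change, the electronic energy at B3LYP-D3(BJ)/def2-SVP in the gas phase stands at 24.2 kcal/mol above the complex of the two partners; N1-O4 is 1.96 Å long (bond order 0.31), H4-O7 is 1.64 Å long (0.14), O4-H4 is 1.00 Å long (0.72), O4-O2 is 1.73 Å long (0.63).

Where does the transition state lie? The transition state is reached at 46% of the stretch of the path in which the bonds change. The blind forecast that the transition state would be central does not hold: at the transition state the four forming and breaking bonds stand, on average, at 30% of their change in bond order; under 40% counts as early and over 60% as late, so it is early; the per cent of the stretch measures something else, the place on the way.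

How high is that saddle point? The calculation gives a 31.8 kcal/mol barrier in electronic energy above the complex of the two partners at ωB97M-V/def2-TZVP//B3LYP-D3(BJ)/def2-SVP in the gas phase. The path itself carries a 26.2 kcal/mol barrier in electronic energy above the complex of the two partners at B3LYP-D3(BJ)/def2-SVP in the gas phase. The blind forecast of 21.0 kcal/mol for the barrier in electronic energy above the complex of the two partners at B3LYP-D3(BJ)/def2-SVP in the gas phase lies 5.2 kcal/mol under the calculated value.

I move on to the sequence. Do the bonds change together or one after the other? Along the path O4-O2 changes before O4-H4, and along the path N1-O4 changes before H4-O7.

Now H4. The blind forecast that O4-H4 would change before H4-O7 along the path stays open: the calculation does not settle it. As for the shape of the path, the forecast that the path would run in two stages does not hold: along the path the bonds change in one stage.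

Then I look at H4-O7 and O4-H4. Computed, 98% into the stretch of the path in which the bonds change, the electronic energy at B3LYP-D3(BJ)/def2-SVP in the gas phase stands at 3.4 kcal/mol below the complex of the two partners; N1-O4 is 1.39 Å long (bond order 1.12), H4-O7 is 1.06 Å long (0.63), O4-H4 is 1.48 Å long (0.22), O4-O2 is 2.29 Å long (0.03).

The point at 98% of that stretch is not the path's end: its energy stands 25.7 kcal/mol above the minimum at the product end of the path. The step carries a reaction energy of -29.1 kcal/mol in electronic energy between the minima at the two ends of the path at B3LYP-D3(BJ)/def2-SVP in the gas phase.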